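`C[B-:7](C)([CH2:5][CH:3]=[CH2:2])[N+:8](C)=[CH2:9]`

The ring of atoms in which the bonds change holds six atoms, C2, C3, C5, B7, N8 and C9, and the reaction as drawn is `C[B-:7](C)([CH2:5][CH:3]=[CH2:2])[N+:8](C)=[CH2:9]>>C[B:7](C)[N:8](C)[CH2:9][CH2:2][CH:3]=[CH2:5]`. The step drawn here, read from left to right, is a transfer of the allyl group from boron to the imine carbon within the adduct of an allylborane with an imine, over a ring of six, giving an aminoborane. The reactant is one molecule with two formal charges, a negative one on B7 and a positive one on N8. The allyl chain is bound to B7 through C5 and has its double bond between C2 and C3, with C2 as a methylene end. N8 is doubly bonded to C9, which is also a methylene carbon. Two methyl groups stand on B7 and one on N8. The product is likewise a single molecule, and it carries no formal charge on any atom. On the product side, C2-C9 is the new bond and C5-B7 is gone. C2-C3 drops to a single bond, and C3-C5 rises to a double bond. N8-C9 drops to a single bond. A chain of four carbons, C9, C2, C3 and C5, now hangs from N8, and its double bond lies at the open end. Geometries, harmonic frequencies and energies are all computed at B3LYP-D3(BJ)/def2-SVP in the gas phase; the class is one in which one molecule becomes another; for both reaction energies the reactant side's energy is taken off the product side's: a difference between the reactant and the product, each at its lowest located minimum. For this step the calculation gives a reaction energy of -26.8 kcal/mol in electronic energy and of -25.7 kcal/mol with zero-point energy: its correction is +1.1 kcal/mol. Zero-point energy is what vibrations hold even at absolute zero; the number of molecules stays the same, so no free motion is traded for vibration: the correction comes from vibrations that have grown stiffer or softer. For the 14,077 computed steps of whatever class in which one molecule becomes another, the largest with 26 non-hydrogen atoms, around a median of 0.0 kcal/mol, four in five of the corrections lie from -0.9 kcal/mol to +1.8 kcal/mol; for a step whose class is not counted, that gives: the electronic reaction energy as it stands, margin 1.8 kcal/mol. Among 42 counted steps of this class the median correction is +1.8 kcal/mol; +1.4 kcal/mol to +2.2 kcal/mol holds four in five; this step's own correction lies under that range. Knowing the class sharpens the estimate: add 1.8 kcal/mol to the electronic reaction energy of a further step to reach the one with zero-point energy, margin 0.4 kcal/mol (how far that range reaches from its median); a margin here is on the correction alone, not on the reaction energy's own accuracy. This step by the coarser rule: -26.8 kcal/mol unchanged, against -25.7 kcal/mol from the calculation, a gap of 1.1 kcal/mol, inside that rule's margin of 1.8 kcal/mol. By the class's median, -26.8 kcal/mol plus 1.8 kcal/mol, the estimate for this step is -25.0 kcal/mol: a gap of 0.7 kcal/mol to the computed -25.7 kcal/mol, outside the class's margin of 0.4 kcal/mol; here the class's rule comes nearer.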